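Bonds to make and break, by label, in this step: `C/[N:9]=[C:7](\C)[CH-:6][N+:5]#[C:2]c1cc(F)cc(F)c1>>C[n:9]1[c:7](C)[cH:6][n:5][c:2]1-c1cc(F)cc(F)c1`.

The step drawn here, read from left to right, is a ring closure of a C-imidoyl nitrile ylide to an imidazole.

C2-N9 is the one new bond, and no bond breaks outright. In the reactant, C2 carries the difluorophenyl ring and is triple-bonded to N5, which bears the formal positive charge. N5 is singly bonded to C6, a carbon with one hydrogen and the formal negative charge. C6 is singly bonded to C7, which carries a methyl group and is double-bonded to N9, and N9 carries the other methyl group. The two fluorines stand meta to the aryl carbon attached to C2, one on each side. The product has no formal charges and contains a five-membered ring, in which N9 is bonded to three atoms: C2, C7 and its methyl carbon. Writing that ring with localised bonds, C6-C7 rises to a double bond and C7-N9 drops to a single bond. C2-N5, a triple bond in the reactant, is a double bond in that drawing. C2 stands between the two ring nitrogens, with the aryl group as its substituent. The methyl groups sit on the neighbouring ring atoms N9 and C7, and C6 carries the only ring hydrogen.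

Every barrier here is an electronic energy at B3LYP-D3(BJ)/def2-SVP; a solvent model enters by single points alone, on the geometries optimised in the gas phase; barriers are heights above the reactant at its lowest located minimum. This step has a barrier of 1.2 kcal/mol in the gas phase and one of 1.9 kcal/mol in a conductor-like polarizable continuum model of acetonitrile, a shift of +0.7 kcal/mol with the change of medium. In the class as counted, 64 steps, a median shift of +0.9 kcal/mol is found, and a span of +0.4 kcal/mol to +1.3 kcal/mol for eight of ten; this step is one of the counted; it lies within that span. When a further step of the class is taken up, the class's rule gives that step's barrier in the conductor-like model of acetonitrile as the one in the gas phase plus 0.9 kcal/mol; the margin on that is 0.5 kcal/mol (so far does the span reach from its median); the margin takes up the spread of the shift: how near a continuum model comes to a real solvent is another matter; with 0.5 kcal/mol of margin on 0.9 kcal/mol, eight cases of ten share the sign of the shift, while its size runs from +0.4 kcal/mol to +1.3 kcal/mol. With this step's own numbers the rule reads 1.2 kcal/mol plus 0.9 kcal/mol, or 2.1 kcal/mol, beside 1.9 kcal/mol computed in the conductor-like model of acetonitrile, so that 0.2 kcal/mol lies between the two, inside the margin; with nothing added the gap would be 0.7 kcal/mol.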